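The reactant `N[N:8]([CH:3]=O)[C:1](=O)O` is built around one nitrogen, N8, that carries three groups: an amino group, a formyl group and a carboxyl group. The formyl carbon C3 bears the hydrogen H3 and a doubly bonded oxygen. The carboxyl carbon C1 bears a doubly bonded oxygen and a hydroxyl group. The products are `O=CO` and `NN=C=O`, and the whole change is written `N[N:8]([CH:3]=O)[C:1](=O)O>>O=[CH:1]O.N[N:8]=[C:3]=O`. Reading the two sides against each other gives the bonds at issue. C3-H3 breaks, C1-H3 forms, N8-C1 breaks, and N8-C3 rises to a double bond. The atoms C1, N8, C3 and H3 close a ring of four atoms at the transition state, so the hydrogen crosses from one carbon on N8 to the other.

From the structures alone a forecaster expected a high barrier for a hydrogen shift within so small a ring. The forecaster reasoned that the carboxyl carbon could accept the formyl hydrogen. It reasoned that the lone pair on N8 would push toward C3 as the hydrogen leaves. The forecaster thought that N8-C1 should be weaker than an ordinary amide bond, since two acyl groups share the one nitrogen. Weighing these aids against the cost of the small ring, the forecaster guessed its value for the barrier. On the sequence, the forecaster held that the hydrogen transfer would be the demanding motion and should fill the ascent. It reasoned that C1 would then hold a nitrogen able to leave, so that N8-C1 should give way beyond the saddle. The forecaster therefore expected C3-H3 to change before N8-C1. The transition state should in its view be central, and the path should run in two stages through a single saddle.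

Some conventions are needed to follow the path: the level is B3LYP-D3(BJ)/def2-SVP in the gas phase and the energies are given in electronic energy, unless something else is named; a barrier is counted from the minimum at the reactant end of the path, and bond orders are Wiberg bond orders in the IAO basis.

What matters at the top of the path is where H3 stands between its two carbons and what is left of the link from N8 to C1. The calculation gives the following: 62% into the stretch of the path in which the bonds change, the electronic energy at B3LYP-D3(BJ)/def2-SVP in the gas phase stands at 78.0 kcal/mol above the minimum at the reactant end of the path; C1-H3 is 1.26 Å long (bond order 0.61), C3-H3 is 1.71 Å long (0.19), N8-C1 is 1.68 Å long (0.57). This point is the saddle itself, and the calculation gives a barrier of 78.0 kcal/mol in electronic energy above the minimum at the reactant end of the path at B3LYP-D3(BJ)/def2-SVP in the gas phase. A second functional on the same geometry gives a barrier of 78.4 kcal/mol in electronic energy above the minimum at the reactant end of the path at ωB97M-V/def2-TZVP//B3LYP-D3(BJ)/def2-SVP in the gas phase. On the height of the climb, the blind forecast of 45.0 kcal/mol for the barrier in electronic energy above the minimum at the reactant end of the path at B3LYP-D3(BJ)/def2-SVP in the gas phase came out 33.0 kcal/mol too low. On the place of the saddle, the blind forecast that the transition state would be central does not hold: judged by how far the bond changes have come, the transition state is late.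

How do the two bonds to H3 relate to each other? According to the calculation, along the path C3-H3 and C1-H3 change together. On the sequence involving the link to nitrogen, the blind forecast that C3-H3 would change before N8-C1 along the path has the numbers leaning for it: they put C3-H3 ahead, though not by enough on every measure for a firm call. On the form of the path, the forecast that the path would run in two stages does not hold: the path runs in one stage.

What remains is the product end of the stretch, where the question is how the two fragments stand to each other across C1 and N8. There the calculation finds that 99% into the stretch of the path in which the bonds change, the electronic energy at B3LYP-D3(BJ)/def2-SVP in the gas phase stands at 48.3 kcal/mol above the minimum at the reactant end of the path; C1-H3 is 1.11 Å long (bond order 0.88), C3-H3 is 2.28 Å long (0.00), N8-C1 is 2.06 Å long (0.16).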